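Notes to self on one acyl shift. The forecaster could see the two structures, the bonds that change, the level and the medium. It could see none of the calculation's numbers: no barrier, no distance, no bond order, no charge.

The step as drawn: `C[C:7](=O)[O:3]/[CH:5]=[C:9](/C(F)F)[C:6](C)=[O:1]>>C[C:7](=O)[O:1]/[C:6](C)=[C:9](/C(F)F)[CH:5]=[O:3]`.

The step drawn here, read from left to right, is a 1,5-shift of an acyl group between the two oxygens of an enol ester of a 1,3-dicarbonyl compound.

Reading the drawing first. Along the chain the atoms run O3, C5, C9, C6, O1. On the left, C7 of the acetyl group is bonded to O3, and O3 sits on C5, which carries one hydrogen and is double-bonded to C9. C9 bears the difluoromethyl group and is also joined to C6, the ketone carbon, which carries a methyl group and O1. On the right, the acetyl group sits at the other end of the chain, on O1, and C5 has become an aldehyde carbon with O3 as its carbonyl oxygen. So O1-C7 forms and O3-C7 breaks. In the drawing, C6-C9 and C5-O3 each rise to a double bond, while O1-C6 and C9-C5 each drop to a single bond. The difluoromethyl group stays on C9 and the methyl group stays on C6.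

Now the forecast, from the structures alone. The forecaster pictured C7 partly bonded to O1 and O3 at once. It reasoned that C7 would pass through a roughly tetrahedral geometry. The forecaster thought the difluoromethyl group would make O1 a poorer nucleophile toward C7 and raise the barrier somewhat. It reasoned that the methyl group on C6 would give O1 some extra electron density and partly compensate. The forecaster concluded that the barrier should be typical of a concerted acyl shift with no assisting catalyst. The forecaster judged the exchange of an aldehyde enol ester and free methyl ketone for a methyl ketone enol ester and free aldehyde to be close to neutral. It concluded that the transition state should sit near the middle of the path. It expected both carbon-oxygen bonds there to be long and partial, with O3-C7 slightly shorter than O1-C7.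

Now the calculation. What follows is electronic energy at ωB97M-V/def2-TZVP on geometries from B3LYP-D3(BJ)/def2-SVP in the gas phase wherever nothing else is named, with each barrier counted from the reactant at its lowest located minimum.

How high is the climb? The calculation arrives at a barrier in electronic energy above the reactant at its lowest located minimum at ωB97M-V/def2-TZVP//B3LYP-D3(BJ)/def2-SVP in the gas phase that comes to 17.0 kcal/mol. The blind forecast of 31.0 kcal/mol for the barrier in electronic energy above the reactant at its lowest located minimum at ωB97M-V/def2-TZVP//B3LYP-D3(BJ)/def2-SVP in the gas phase came out 14.0 kcal/mol too high. The two sides of the step differ by a 3.8 kcal/mol reaction energy in electronic energy between the separate, relaxed molecules of the two sides at ωB97M-V/def2-TZVP//B3LYP-D3(BJ)/def2-SVP in the gas phase.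

Next, the geometry around the migrating carbon. The reactant has an O3-C7 distance of 1.40 Å at the reactant end of the path. The optimised saddle point has an O3-C7 distance of 1.80 Å at the transition state. The forecast of 1.92 Å for O3-C7 came out 0.12 Å too long, which counts as a hit. Over on the receiving oxygen, the structure shows an O1-C7 distance of 1.76 Å. The forecast of 1.98 Å for O1-C7 came out 0.22 Å too long. The product has an O1-C7 distance of 1.40 Å at the product end of the path. O1-C7 at the transition state, 1.76 Å, is shorter than O3-C7, 1.80 Å.

How far have the bonds come at the saddle point? Bond orders are Wiberg bond orders in the IAO basis and charges are IAO charges, at B3LYP-D3(BJ)/def2-SVP. Around C7 the computed structure has an O1-C7 bond order of 0.45 at the transition state and an O3-C7 bond order of 0.42. Along the carbon skeleton it has a C6-C9 bond order of 1.26 and a C9-C5 bond order of 1.37. The two carbon-oxygen links of the chain come with a C5-O3 bond order of 1.46 and an O1-C6 bond order of 1.46.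

Charges go in pairs, each atom beside its own reactant value. O1 carries a charge of -0.42 e on O1 at the reactant end of the path and a charge of -0.37 e on O1 at the transition state. O3 carries a charge of -0.31 e on O3 at the reactant end of the path and a charge of -0.38 e on O3 at the transition state. The migrating carbon carries a charge of 0.55 e on C7 at the reactant end of the path and a charge of 0.55 e on C7 at the transition state.

Then the progress figures. O1-C7 has made 47% of its change in bond order. O3-C7 has made 56% of its change in bond order. The two forming and breaking bonds have made 51% of their change in bond order on average, and the computed structure has a synchronicity of 0.91 at the transition state. The path runs in one stage. On where the saddle point sits along the path: the blind forecast that the transition state would be central holds: the transition state is central.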